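What happens in this step, which bonds change between which atoms, and how far does its barrier depend on the kind of calculation behind it?

Start with the groups that sit on the reacting atoms, as the reaction is drawn: `C/[N:7]=[C:5](\c1cc(F)cc(F)c1)[O:3][c:9]1ccccc1>>C[N:7]([C:5](c1cc(F)cc(F)c1)=[O:3])[c:9]1ccccc1`.

As drawn, from left to right, this step is a Chapman rearrangement.

The reactant is a single molecule, and four atoms take part: O3, C5, N7 and C9. C5 carries a phenyl ring with a fluorine on each of its two meta positions, a double bond to N7 and a single bond to O3. N7 bears a methyl group besides that double bond. O3 links C5 to C9, and C9 is a ring carbon of a second phenyl ring, which has hydrogen on its other five carbons. Counting along the chain from C9, the path runs through O3 and C5 to N7, and C9 and N7 stand three bonds apart in the reactant.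

Now the changes. The new bond is C9-N7, between that ring carbon and the nitrogen. C9-O3 breaks in the same step, and the second phenyl ring passes from oxygen to nitrogen. O3-C5 rises to a double bond, and C5-N7 drops to a single bond. The fluorinated ring stays on C5 and the methyl group stays on N7, and neither group has a bond on the list of changes. The product is an amide: N7 now bears three carbons, those of the methyl group, C5 and C9, and C5 is a carbonyl carbon with O3 as its oxygen.

Geometries from B3LYP-D3(BJ)/def2-SVP; on them electronic energies in the gas phase, barriers from the reactant at its lowest located minimum.

From B3LYP-D3(BJ)/def2-SVP to B3LYP-D3(BJ)/def2-TZVP this step's barrier goes from 40.3 kcal/mol to 40.2 kcal/mol: by -0.1 kcal/mol.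

For that change the class's median is -0.5 kcal/mol over 117 steps computed alike; eight of ten lie between -1.8 kcal/mol and +0.1 kcal/mol; this step lies inside that span.

A small median move, -0.5 kcal/mol: what counts on a next step of this class computed alike is the allowance, 1.3 kcal/mol around the barrier at B3LYP-D3(BJ)/def2-SVP with the median added: it held in eight of ten or more of these steps.

For this step the sum is 39.8 kcal/mol and the barrier at B3LYP-D3(BJ)/def2-TZVP 40.2 kcal/mol: 0.4 kcal/mol apart, within the allowance; without the median added the miss is 0.1 kcal/mol; this step is itself among the 117 steps counted.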